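`C[C:8]1=[CH:5][CH:1]=[CH:9]C1.O=C/[CH:3]=[CH:7]/Cl>>C[C@@:8]12C[C@@H:9]([CH:1]=[CH:5]1)[C@H:3](C=O)[C@H:7]2Cl`

`Cl[C:8]1=[CH:5][CH:1]=[CH:9]C1.O=C/[CH:3]=[CH:7]/Cl>>O=C[C@H:3]1[C@H:9]2C[C@:8](Cl)([CH:5]=[CH:1]2)[C@@H:7]1Cl`

Read from left to right, both reactions drawn here are of one class: each is a Diels-Alder reaction.

One group separates the two: C8 of the ring diene carries a methyl group in the methyl member and a chlorine atom in the chloro member. The rest of the drawing is shared. The diene in each is a cyclopentadiene, a five-membered carbon ring with double bonds at C8-C5 and C1-C9 and a methylene carbon closing the ring between C9 and C8. The dienophile is the same in both members: a three-carbon aldehyde in which C3 bears the formyl group, C7 bears a chlorine atom, and C7-C3 is the double bond. Two bonds form, C8-C7 and C9-C3, and no bond breaks outright. C7-C3 drops to a single bond, as do C8-C5 and C1-C9, and C5-C1 rises to a double bond. The changed group sits directly on a reacting atom: C8 gains a bond to C7. Each product is a bridged bicycle, with a new six-membered carbon ring C8, C5, C1, C9, C3, C7 spanned by the methylene carbon. The formyl group stays on C3, the chlorine on C7, and the group on C8 ends up at a bridgehead.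

Electronic energy and the gas phase hold for every barrier here; which barrier is the lower is said only for gaps over 1.0 kcal/mol; each structure is the one optimised at B3LYP-D3(BJ)/def2-SVP, whatever the level of its energy; the zero of both barriers is the separated molecules.

At B3LYP-D3(BJ)/def2-SVP one finds a barrier of 6.8 kcal/mol for the methyl member and of 8.4 kcal/mol for the chloro member: the methyl member has the lower one, by 1.6 kcal/mol.

The methyl member's barrier stands at 11.8 kcal/mol and the chloro member's at 13.5 kcal/mol at B3LYP-D3(BJ)/def2-TZVP: the methyl member has the lower one, by 1.7 kcal/mol.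

Going from B3LYP-D3(BJ)/def2-SVP to B3LYP-D3(BJ)/def2-TZVP, the barrier of the methyl member moves by +5.0 kcal/mol, that of the chloro member by +5.1 kcal/mol; with its sign, as the chloro member's barrier less the methyl member's, the gap reads +1.6 kcal/mol and then +1.7 kcal/mol: a move of 0.1 kcal/mol.

Over 3,505 counted pairs, made of 3,749 reactions of this class, the median size of a barrier's move is 4.1 kcal/mol, that of a gap's move 0.3 kcal/mol; 0.7 kcal/mol or less holds for eight of ten gaps; of the 2,051 pairs whose gap is called at B3LYP-D3(BJ)/def2-SVP, the order is kept at B3LYP-D3(BJ)/def2-TZVP by 1,809, turned round by 2 and too close to call for 240; this pair is one of those counted.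

For a further pair of this class, the gap at B3LYP-D3(BJ)/def2-SVP stands for the gap at B3LYP-D3(BJ)/def2-TZVP, give or take 0.7 kcal/mol in eight cases of ten; a barrier by itself moves by 4.1 kcal/mol in the median, at least twice as far as a gap (0.3 kcal/mol); what is counted is how the change of level carries through a pair, not the error of either level.

With 0.1 kcal/mol, the move of this pair's gap lies within the 0.7 kcal/mol that eight of ten keep; and the order stands: the lower barrier is the methyl member's at B3LYP-D3(BJ)/def2-SVP and at B3LYP-D3(BJ)/def2-TZVP.

How often such an estimate holds was counted on some computed cases of the class; for further cases it may hold less often.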